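`N[CH:9](C[C:7](O)=[O:1])[OH:6]`

The bonds to be made, C7-H9 and O1-H6, and the bonds to be broken, C9-H9 and O6-H6, stand in the labelled reaction `N[CH:9](C[C:7](O)=[O:1])[OH:6]>>N[C:9](C[CH:7](O)[OH:1])=[O:6]`. The steps classed with this one are steps that start from one molecule, taken from two public data sets and computed anew; they share one pattern of bonds with it: a carbon-hydrogen bond forms, a hydrogen-oxygen bond forms, a carbon-hydrogen bond breaks, a hydrogen-oxygen bond breaks, a carbon-oxygen single bond becomes a double bond and a carbon-oxygen double bond becomes a single bond. Of a structure only the changing bonds, and which of them have an atom in common, decide on membership; 10 non-hydrogen atoms is the largest member's size. The reactant is an open chain of three carbons, with a methylene carbon between C9 and C7. C9 carries an amino group, the hydroxyl oxygen O6 with its hydrogen H6, and the hydrogen H9. C7 is the carbon of a carboxylic acid group: it bears a hydroxyl group and the doubly bonded oxygen O1. As drawn, C7 and O1 hold neither of the two hydrogens that are transferred; H9 is on carbon and H6 on oxygen, both at the C9 end of the chain. In the same step, C9-O6 rises to a double bond and C7-O1 drops to a single bond. At the saddle point the reacting atoms C9, H9, C7, O1, H6 and O6 form a ring of six atoms. The product has an amide group at C9, which now bears the doubly bonded O6 beside the amino group, and C7 now bears the former H9 and two hydroxyl groups, one of them O1 with the former H6. In this class one molecule passes through the saddle point; its barriers here are measured from the minimum at the reactant end of the path, at B3LYP-D3(BJ)/def2-SVP, gas phase, on that level's own geometries and harmonic frequencies. The energy that vibrations keep at absolute zero, the zero-point energy, differs between starting point and saddle point: that difference is added to the electronic barrier. -4.0 kcal/mol: that is the correction of this step, whose barrier is 53.1 kcal/mol in electronic energy and 49.1 kcal/mol with zero-point energy. -4.2 kcal/mol is the median correction over 76 of the class's steps, and -5.1 kcal/mol to -3.3 kcal/mol holds four in five of them; the step told here lies inside that range. With only the electronic barrier of a further step in hand: take off 4.2 kcal/mol, keep 0.9 kcal/mol as margin; at least four of five counted steps lay inside. The rule's answer for this step is 48.9 kcal/mol, the calculated barrier 49.1 kcal/mol; they part by 0.2 kcal/mol: inside the margin.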